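`FC(F)(F)[C:5]#[N+:6][O-:1].CS[C:3]1=[CH:9]C(=O)C=CC1=O`

Two bonds have to be made in this step, C5-C9 and O1-C3, and in the drawing nothing is broken outright. Here is the step as drawn: `FC(F)(F)[C:5]#[N+:6][O-:1].CS[C:3]1=[CH:9]C(=O)C=CC1=O>>CS[C@:3]12C(=O)C=CC(=O)[C@H:9]1[C:5](C(F)(F)F)=[N:6][O:1]2`. The step drawn here, read from left to right, is a 1,3-dipolar cycloaddition of a nitrile oxide to an alkene.

Read the two structures with me. In the first molecule, C5 carries the trifluoromethyl group and is triple-bonded to N6. N6 has the positive formal charge, and O1, bonded to N6, has the negative one. The second molecule is a six-membered ring with two carbonyl groups. Its double bond C9-C3 is the one that reacts. C3 carries a methylsulfanyl group, C9 a hydrogen, and each of the two sits next to a carbonyl carbon.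

Now look at the right-hand side. C9-C3 drops to a single bond, and C5-N6, drawn triple on the left, is drawn double there. Walk round O1, N6, C5, C9 and C3 in the product: that is a new five-membered ring, and it shares C9-C3 with the old six-membered ring. C3 now carries O1 and the sulfur group, while C9 carries its hydrogen and C5.

Three things stay open from the drawing alone: the height of the climb, the place of the transition state, and the order in which the new bonds appear. Let us take them as you meet them along the path.

Unless the sentence names something else, read every energy as electronic energy at B3LYP-D3(BJ)/def2-SVP in the gas phase and every barrier as measured from the complex of the two partners. By bond order is meant the Wiberg bond order in the IAO basis.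

How high is the climb? The calculation gives a barrier that comes to 9.9 kcal/mol in electronic energy above the complex of the two partners at B3LYP-D3(BJ)/def2-SVP in the gas phase. Beside it stands a barrier that comes to 13.7 kcal/mol in electronic energy above the complex of the two partners at ωB97M-V/def2-TZVP//B3LYP-D3(BJ)/def2-SVP in the gas phase.

Where does the transition state lie on the way? The transition state comes at 23% of the stretch of the path in which the bonds change.

Which of the two new bonds has come further at that point? C5-C9 is further along than O1-C3 at the transition state.

Now put your eye on C5-C9 and O1-C3 on the computed path: 26% of the way along the stretch of the path in which the bonds change, the electronic energy at B3LYP-D3(BJ)/def2-SVP in the gas phase lies 9.8 kcal/mol above the complex of the two partners; C5-C9 measures 2.10 Å (bond order 0.36), O1-C3 measures 2.57 Å (0.14).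

Do C5-C9 and O1-C3 change together, or one after the other? Along the path C5-C9 changes before O1-C3. Along the path the bonds change in one stage.

Where does each of them reach the midpoint of its change? C5-C9 is half changed at 32% of the stretch of the path in which the bonds change, and O1-C3 is half changed at 70% of that stretch.

Now look again at O1-C3 and C5-C9: 97% of the way along the stretch of the path in which the bonds change, the electronic energy at B3LYP-D3(BJ)/def2-SVP in the gas phase lies 25.5 kcal/mol below the complex of the two partners; C5-C9 measures 1.52 Å (bond order 0.96), O1-C3 measures 1.59 Å (0.79).

At 97% of that stretch the path is not yet at its end: the energy there lies 4.1 kcal/mol above the minimum at the product end of the path. Overall the step has a reaction energy of -29.6 kcal/mol in electronic energy between the minima at the two ends of the path at B3LYP-D3(BJ)/def2-SVP in the gas phase. For steps of this kind the more reliable ωB97M-V/def2-TZVP puts the reaction energy about 10 kcal/mol lower than B3LYP-D3(BJ)/def2-SVP does, which would make it about -40 kcal/mol for this step.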